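One bond has to be made in `c1cc2c(c3c(/c(=N/[H])n4c(n3)[c:9]c([nH]4)OC[CH:4]=[CH2:7])c(=O)o2)cc1>>c1ccc2c(oc(c3c2nc2n(/c3=N\[H])[nH]c3OC[C@H:4]([CH2:7])[c:9]23)=O)c1`: C4-C9. None is drawn as breaking, but C7-C4 becomes single. As drawn, the step is a five-membered ring closure by an aryl radical onto an allyl group.

Which groups sit on the reacting atoms? C9 is the ring carbon bearing the unpaired electron, and it stands beside the ring carbon that carries the allyloxy group. C4 is the inner carbon of the double bond, joined to the methylene carbon next to the oxygen; C7 is the terminal methylene. In the product C7 bears the unpaired electron, and the new ring runs through C9, C4, that methylene carbon, the oxygen and the ring carbon that carries it.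

Two things have to be known about the transition state before any energy can be weighed. How close have C4 and C9 come there? And how far has the C7-C4 double bond stretched? The optimised structures have C4-C9 measuring 2.25 Å at the transition state and a C4-C9 distance of 1.51 Å at the product end of the path. For the alkene bond, the same structures show C7-C4 measuring 1.32 Å at the path's reactant end, a C7-C4 distance of 1.35 Å at the transition state and a C7-C4 distance of 1.48 Å at the path's product end.

Geometry alone leaves the cost open. For what comes next, the measure is gas-phase free energy (Grimme's treatment of low modes, 1 atm and 298 K), from the starting minimum. Both geometries and energies were computed with a neural network potential, OrbMol v2. How high is the climb? The step faces a 3.1 kcal/mol barrier. And how do the two sides compare? The computation gives a -30.8 kcal/mol reaction energy, between the path's two minima. The path began from a single initial conformer. The potential aims to copy ωB97M-V with def2-TZVPD.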